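`COC(=O)[C:2]1=[C:1](OC(C)=O)[N:9](C)[C:4](=[O:7])[C:8]1=[O:10]`

Which bonds change in this step, and what is each molecule on the two sides?

Begin with the groups around the reacting atoms: a methyl group sits on N9, an acetoxy group on C1 and a methyl ester group on C2, while C4 carries the carbonyl oxygen O7 and C8 the carbonyl oxygen O10. The step as drawn is `COC(=O)[C:2]1=[C:1](OC(C)=O)[N:9](C)[C:4](=[O:7])[C:8]1=[O:10]>>COC(=O)[C:2](/[C:1](OC(C)=O)=[N:9]/C)=[C:8]=[O:10].[C-:4]#[O+:7]`.

As drawn, from left to right, this step is a loss of carbon monoxide from a pyrrole-2,3-dione to an imidoylketene.

The left side is a single molecule, a five-membered ring with two neighbouring carbonyl groups. The right side holds two molecules, the open-chain imidoylketene `C/N=C(\OC(C)=O)C(=C=O)C(=O)OC` and carbon monoxide `[C-]#[O+]`.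

Two bonds break, N9-C4 and C4-C8. Both belong to C4, and that carbon departs with O7 as its sole partner. C4-O7, drawn double in the ring, is drawn triple in carbon monoxide, with a formal negative charge on C4 and a formal positive charge on O7. No bond joins two atoms that were unbonded on the left; the remaining changes lie between atoms already bonded. C2-C1 drops to a single bond. N9-C1 rises to a double bond, which makes N9 an imine nitrogen. C8-C2 rises to a double bond, and C8 becomes the ketene carbon, doubly bonded to C2 and to O10. The ring has become an open chain running N9, C1, C2, C8.

In this class one molecule becomes two; both reaction energies are differences between the separate, relaxed molecules of the two sides, product side less reactant side; the level is B3LYP-D3(BJ)/def2-SVP in the gas phase, for geometries and harmonic frequencies too. The electronic reaction energy of this step, 35.4 kcal/mol, becomes 31.0 kcal/mol with zero-point energy: the correction amounts to -4.4 kcal/mol. The correction is a change in zero-point energy, the energy that every vibration keeps even at absolute zero: two molecules made from one have fewer vibrations together than the one had. Taking every class together, over 8,144 computed steps in which one molecule becomes two, none larger than 24 non-hydrogen atoms, the correction has a median of -3.8 kcal/mol, and four in five lie between -5.0 kcal/mol and -2.4 kcal/mol; for any such step of a class not counted here: take 3.8 kcal/mol off its electronic reaction energy; margin 1.4 kcal/mol. Set apart as this class, 226 counted steps show a median correction of -4.8 kcal/mol, with -5.1 kcal/mol to -4.6 kcal/mol for four in five; the step told here stands over that range. On a further step of the class the estimate of the reaction energy with zero-point energy is its electronic reaction energy less 4.8 kcal/mol, give or take 0.3 kcal/mol, that range's farthest reach from its median; what the margin covers is the correction's spread, not the error of a reaction energy. Here the rule by the count of molecules yields 31.6 kcal/mol and the calculation 31.0 kcal/mol: a gap of 0.6 kcal/mol, inside that rule's margin of 1.4 kcal/mol. By the class's median, 35.4 kcal/mol less 4.8 kcal/mol, the estimate for this step is 30.6 kcal/mol: a gap of 0.4 kcal/mol to the computed 31.0 kcal/mol, outside the class's margin of 0.3 kcal/mol; on this step the class's rule is the closer of the two. On the same geometries the more reliable ωB97M-V/def2-TZVP gives this step an electronic reaction energy of +25.0 kcal/mol.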